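Start with the groups around the reacting atoms, as drawn here: `[H]/N=[C:1](\N)[CH2:6][N:3](C)[CH2:9]O>>C[N+:3]([CH-:9]O)=[CH2:6].[H]/N=[CH:1]\N`. A class means here the same pattern of bonds that form, break or change their order, between the same elements; its members are steps of two public data sets, computed anew.

What sits on C1? You find an imine nitrogen bearing one hydrogen, an amino group and the methylene carbon C6, so C1 is the central carbon of an amidine. C6 has two hydrogens and is joined to N3, a tertiary amine nitrogen. N3 bears a methyl group and C9. And what sits on C9? It carries a hydroxyl group and two hydrogens, and one of those hydrogens is named H9. Read along the chain and you pass C1, C6, N3 and C9, with C6 and N3 as the two atoms between the carbon that receives a hydrogen and the carbon that gives one. You start from one neutral molecule, and no atom in it has a formal charge.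

Which bonds change? The C9-H9 bond breaks and the C1-H9 bond forms, so H9 passes from C9 to C1. The C6-C1 bond breaks in the same step, so the one molecule comes apart into two. The C9-N3 bond is drawn single on both sides of the arrow.

What is new in the products? One of them is formamidine, in which C1 now bears the former H9 in the place of C6. In the other, N3 bears a formal positive charge and a double bond to the methylene carbon, and C9 bears a formal negative charge. Geometries from B3LYP-D3(BJ)/def2-SVP; on them electronic energies in the gas phase, barriers from the minimum at the reactant end of the path. At B3LYP/def2-SVP this step's barrier is 70.1 kcal/mol, at B3LYP-D3(BJ)/def2-SVP 69.5 kcal/mol: a move by -0.6 kcal/mol. Eight of ten of the 48 steps of its class computed alike show a move between -0.7 kcal/mol and +0.2 kcal/mol, with a median of -0.2 kcal/mol: this step lies inside that span. A small median move, -0.2 kcal/mol: what counts on a next step of this class computed alike is the allowance, 0.5 kcal/mol around the barrier at B3LYP/def2-SVP with the median added: it held in eight of ten or more of these steps. On this step itself 70.1 kcal/mol with the median added gives 69.9 kcal/mol, 0.4 kcal/mol from the 69.5 kcal/mol at B3LYP-D3(BJ)/def2-SVP: within that allowance; taken as it is, the barrier at B3LYP/def2-SVP misses that at B3LYP-D3(BJ)/def2-SVP by 0.6 kcal/mol; this step is one of the 48 steps counted.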